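`[N-:8]=[N+:7]=[O:6].CNC(=O)[CH:2]=[CH2:9]`

Five atoms make up the ring in which the bonds change: O6, N7 and N8 of one molecule, C2 and C9 of the other, in `[N-:8]=[N+:7]=[O:6].CNC(=O)[CH:2]=[CH2:9]>>CNC(=O)[C@@H:2]1[O:6][N:7]=[N:8][CH2:9]1`. One molecule is nitrous oxide, a chain of three atoms drawn with a double bond from N8 to N7 and another from N7 to O6; N8 carries the formal negative charge and N7 the formal positive charge. The other is N-methylacrylamide, whose alkene is C2-C9. C2 carries one hydrogen and the carbonyl carbon of the amide group, and C9 is a methylene end with two hydrogens. The amide nitrogen bears a methyl group and one hydrogen. In this step the oxygen end of nitrous oxide closes the new bond O6-C2, and its terminal nitrogen closes the new bond N8-C9. C2-C9 drops to a single bond, and O6-N7 drops to a single bond. The product is an uncharged ring of five atoms, in which C2 is a stereocentre bearing O6.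

We have computed 32 reactions of this reaction's class ourselves and counted them into a card (a summary in numbers, counted over reactions of one class); as drawn, each of them is a 1,3-dipolar cycloaddition of nitrous oxide to an alkene; without exception they pair nitrous oxide with N-allylmaleimide, or a monosubstituted or 1,1-disubstituted alkene; of each the card counts the path that bonds the substituted carbon of the alkene to the oxygen end of the dipole. Measured from the separated molecules, every barrier here is an electronic energy at ωB97M-V/def2-TZVP//B3LYP-D3(BJ)/def2-SVP in the gas phase. Half of the card's barriers lie under 27.8 kcal/mol, half over it; the middle eight tenths reach from 27.0 kcal/mol to 28.4 kcal/mol. With each member left out in turn, the median of the others misses its barrier by 0.6 kcal/mol on the mean and comes within two kcal/mol for 97% of them. Made without this reaction, the estimate is 27.8 kcal/mol. Computed for this reaction itself, the barrier is 27.8 kcal/mol. The range of eight in ten of the card's barriers has this one inside it. Estimate and calculation agree to the tenth, where the card's mean error is 0.6 kcal/mol. At the saddle point, for O6-C2 the card's middle eight tenths run from 2.11 Å to 2.23 Å, the card's estimate is 2.13 Å, the calculated length 2.12 Å; for N8-C9 the card's middle eight tenths run from 1.91 Å to 2.01 Å, the card's estimate is 1.97 Å, the calculated length 1.93 Å.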